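`COC(=O)O[c:9]1nc[cH:4][n:1][n:2]1.Fc1ccccc1[C:5]#[CH:3]`

Two carbon-carbon bonds have to be made here, C9-C5 and C4-C3, and two ring bonds have to be broken, C9-N2 and N1-C4. As drawn, the reaction is `COC(=O)O[c:9]1nc[cH:4][n:1][n:2]1.Fc1ccccc1[C:5]#[CH:3]>>COC(=O)O[c:9]1nc[cH:4][cH:3][c:5]1-c1ccccc1F.[N:1]#[N:2]`. The ring of `COC(=O)O[c:9]1nc[cH:4][n:1][n:2]1` has six atoms, three of them nitrogen. C9 carries the methyl carbonate group through its oxygen and is bonded to N2. C4 carries a hydrogen and is bonded to N1. N1 and N2 are bonded to each other, and they leave as `N#N`. The alkyne `[CH:3]#[C:5]c1ccccc1F` has the fluorophenyl group on C5 and a hydrogen on C3. C5 ends up joined to C9, and C3 to C4. The ring of `COC(=O)Oc1ncccc1-c1ccccc1F` has six atoms, one of them nitrogen, with the fluorophenyl group right beside the carbonate group.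

As drawn, from left to right, this step is a Diels-Alder reaction of a triazine or pyridazine with an alkyne in which dinitrogen leaves in the same kinetic step. From the saddle point the path followed at this level leads down to the aromatic ring and dinitrogen and passes the bicyclic adduct's geometry without stopping at a minimum.

What is open for this step is the height of the climb, the place of its top, and the sequence in which the four bonds change. What follows is electronic energy at B3LYP-D3(BJ)/def2-SVP in the gas phase, with each barrier counted from the complex of the two partners, wherever nothing else is named. Bond orders are Wiberg bond orders in the IAO basis.

Where does the top of the climb lie? The transition state is reached at 17% of the stretch of the path in which the bonds change. Turning to the pairs C4 with C3 and C9 with C5, at 17% of the stretch of the path in which the bonds change, the electronic energy at B3LYP-D3(BJ)/def2-SVP in the gas phase is 26.5 kcal/mol above the complex of the two partners, with C9-C5 at 2.45 Å (bond order 0.21), C4-C3 at 1.96 Å (0.47), C9-N2 at 1.37 Å (1.24), N1-C4 at 1.39 Å (1.21).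

How high is the climb? The calculation finds a 26.5 kcal/mol barrier at B3LYP-D3(BJ)/def2-SVP in the gas phase, in electronic energy, above the complex of the two partners, alongside a 29.8 kcal/mol barrier at ωB97M-V/def2-TZVP//B3LYP-D3(BJ)/def2-SVP in the gas phase, in electronic energy, above the complex of the two partners.

Is this transition state early or late? Early or late is judged here by the bond orders: on average the four forming and breaking bonds have come 20% of their way at the transition state (early under 40%, late over 60%), which makes it early; the place on the way, in per cent of the stretch, is a second measure. Which of the two new bonds has come further at the transition state? At the transition state, C9-C5 is less advanced than C4-C3. And how does the ring bond C9-N2 stand against C4-C3 there? At the transition state, C9-N2 is less advanced than C4-C3.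

Do the bonds change together or one after the other? Along the path C9-C5 changes before C9-N2, and along the path C4-C3 changes before N1-C4. Do the two ring bonds keep pace with each other? Along the path N1-C4 and C9-N2 change together. The path runs in two stages through a single transition state, with no minimum between them.

The next pair to look at is C9-N2 with N1-C4, the two ring bonds that have to be broken. For these two and the new bonds beside them, at 75% of the stretch of the path in which the bonds change, the electronic energy at B3LYP-D3(BJ)/def2-SVP in the gas phase is 21.5 kcal/mol below the complex of the two partners, with C9-C5 at 1.48 Å (bond order 1.07), C4-C3 at 1.46 Å (1.16), C9-N2 at 1.79 Å (0.53), N1-C4 at 1.84 Å (0.52). The point at 75% of that stretch is not the path's end: its energy stands 71.8 kcal/mol above the minimum at the product end of the path. Across the step, the calculation gives a reaction energy of -93.3 kcal/mol at B3LYP-D3(BJ)/def2-SVP in the gas phase, in electronic energy, between the minima at the two ends of the path.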